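Which bonds have to be made and broken in `C[N@@+:9](c1cccc(Cl)c1)([CH2:3][C:4]#[CH:1])[O-:7]>>C[N:9](c1cccc(Cl)c1)[O:7][CH:1]=[C:4]=[CH2:3]`? C1-O7 has to form and C3-N9 has to break. As drawn, from left to right, this step is a [2,3] shift of propargylamine N-oxides to O-allenyl hydroxylamines. What stands on the left? A tertiary amine oxide: N9 carries the formal positive charge and O7 the formal negative charge. N9 also bears a methyl group, a phenyl ring with chlorine meta to N9, and a three-carbon chain attached through C3. In that chain, C3 is a methylene carbon joined by a single bond to C4, and C4 is joined by a triple bond to C1, a terminal carbon with one hydrogen. Which carbon takes O7? C1, the terminal carbon of the chain, and the carbon that parts from N9 is C3. And what is new on the right? The formal charges are gone, and the chain is an allene with C4 at its centre: C4-C3 rises to a double bond, and C1-C4, drawn triple on the left, is drawn double. C1 now bears O7 and its hydrogen, and C3 is a terminal methylene carbon. Both barriers are electronic energies in the gas phase, counted from the reactant at its lowest located minimum, on geometries from B3LYP-D3(BJ)/def2-SVP. This step's barrier is 23.6 kcal/mol at M06-2X/def2-TZVP and 22.4 kcal/mol at ωB97M-V/def2-TZVP: it moves by -1.2 kcal/mol. Eight of ten of the 36 steps of its class computed alike show a move between -2.7 kcal/mol and -1.0 kcal/mol, with a median of -2.0 kcal/mol: this step lies inside that span. For a next step of this class computed alike, add the class's median to its barrier at M06-2X/def2-TZVP and allow 1.0 kcal/mol either way for the barrier at ωB97M-V/def2-TZVP: for eight of ten or more of the counted steps the allowance was enough. The bare distance between this step's two barriers is 1.2 kcal/mol; the sum with the median, 21.6 kcal/mol, is 0.8 kcal/mol off, within the allowance. This step is one of the 36 steps counted.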